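In `O=[C:6]=[CH:4]/[CH:8]=[C:2](/F)[CH:9]=[CH2:7]>>O=[C:6]1[CH2:7][CH:9]=[C:2](F)[CH:8]=[CH:4]1` the one bond to be made is C6-C7. As drawn, from left to right, this step is a six-electron ring closure of a dienylketene to a cyclohexa-2,4-dienone. No bond breaks outright, and no atom leaves the molecule. The reactant is an open chain. At one end sits the ketene, where C6 carries the oxygen and is double-bonded to C4. At the other end sits a methylene, C7, double-bonded to C9. Between these two units, C8 and C2 are double-bonded, and C2 carries the fluorine. The product is a six-membered cyclic ketone. In it, C7 is a ring methylene bonded to the carbonyl carbon C6. C6-C4 drops to a single bond, C8-C2 drops to a single bond, and C9-C7 drops to a single bond. C4-C8 rises to a double bond, and C2-C9 rises to a double bond. Each reaction energy is taken between the reactant and the product, each at its lowest located minimum; only the level of the energy changes: the geometries are those of B3LYP-D3(BJ)/def2-SVP; all energies are electronic energies in the gas phase. The reaction energy of this step is -23.5 kcal/mol at M06-2X/def2-TZVP, -25.9 kcal/mol at ωB97M-V/def2-TZVP; that is a shift of -2.4 kcal/mol. Among the 127 steps counted for this class, the median shift is -2.3 kcal/mol and eight of ten fall between -3.1 kcal/mol and -1.8 kcal/mol; among those counted, this step lies inside that span. On a further step of the class, its reaction energy at M06-2X/def2-TZVP less 2.3 kcal/mol stands for the one at ωB97M-V/def2-TZVP, usually to within 0.8 kcal/mol, as far as that span reaches from the median; it is the shift's spread that the margin measures: how near either level comes to the true value is another matter. This step by the rule: -23.5 kcal/mol less 2.3 kcal/mol comes to -25.8 kcal/mol, where ωB97M-V/def2-TZVP gives -25.9 kcal/mol, a gap of 0.1 kcal/mol, inside the margin.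

How often such an estimate holds was counted on some computed cases of the class; for further cases it may hold less often.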